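Which bonds change in `C[N:6](C)[C:5][CH2:1]F>>C[N:6](C)/[CH:5]=[CH:1]\F`, and what should I allow for when I estimate the barrier of this step?

The bond to make is H1-C5 and the bond to break is H1-C1. As drawn, from left to right, this step is a 1,2-shift of hydrogen in a singlet carbene. Take the left side of the arrow atom by atom. C5 is the carbene carbon of the reactant. It is drawn with two neighbours, N6 and C1, and it carries no hydrogen. N6 bears two methyl groups, and its third bond goes to C5. C1 has four neighbours: C5, a fluorine, H1 and one further hydrogen. The molecule carries no formal charge and contains no ring.

Now the changes. H1 is the hydrogen that shifts: it starts on C1 and ends on the neighbouring atom, C5. H1-C1 breaks and H1-C5 forms in the same step. C1-C5, drawn as a single bond in the reactant, rises to a double bond. N6-C5 is drawn as a single bond on both sides of the arrow. The fluorine and the two methyl groups keep their places as drawn, and nothing is added or lost, so reactant and product are neutral isomers.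

The product is an alkene with a new double bond: C5 now bears the former H1 and N6, C1 bears the fluorine and the remaining hydrogen, and the drawing puts N6 and the fluorine on the same side of that double bond.

Counted from the reactant at its lowest located minimum: electronic energies, gas phase, geometries from B3LYP-D3(BJ)/def2-SVP throughout. The barrier of this step: 26.2 kcal/mol at B3LYP/def2-SVP; 26.2 kcal/mol at B3LYP-D3(BJ)/def2-SVP; the move, 0.0 kcal/mol. That move has a median of +0.3 kcal/mol in its class (117 steps computed alike) and runs from 0.0 kcal/mol to +1.3 kcal/mol in eight of ten: this step lies at the lower edge of that span. The class's median move, +0.3 kcal/mol, is small: what counts on a next step of this class computed alike is the allowance: the barrier at B3LYP/def2-SVP with the median added came within 1.0 kcal/mol of the barrier at B3LYP-D3(BJ)/def2-SVP in eight of ten or more of these steps. For this step the sum is 26.5 kcal/mol and the barrier at B3LYP-D3(BJ)/def2-SVP 26.2 kcal/mol: 0.3 kcal/mol apart, within the allowance; with nothing added the two barriers lie 0.0 kcal/mol apart; this step is one of the 117 steps counted.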